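The reaction `CC[CH:8]=[C:3]=O.COC=[C:1]=[O:9]>>CC[C@H:8]1[C:3](=O)[O:9]/[C:1]1=C/OC` has two bonds to make, C8-C1 and C3-O9, and none that breaks entirely, while C8-C3 and C1-O9 each drop to a single bond. As drawn, from left to right, this step is a [2+2] cycloaddition of two ketenes to a 4-alkylidene beta-lactone (the diketene type). The molecule on the left, `CC[CH:8]=[C:3]=O`, is ethylketene. Its cumulated chain runs from C8 through C3 to a terminal oxygen; C8 bears an ethyl group and a hydrogen, and C3 has C8 and that oxygen as its only neighbours. The molecule on the right, `COC=[C:1]=[O:9]`, is methoxyketene. Its cumulated chain runs from a methine carbon through C1 to O9; the methine carbon bears the methoxy group and a hydrogen, and C1 has that carbon and O9 as its only neighbours. The two ketenes use different double bonds in this step. Ethylketene reacts at its carbon-carbon double bond, C8-C3, and keeps the double bond from C3 to its terminal oxygen. Methoxyketene reacts at its carbon-oxygen double bond, C1-O9, and keeps the double bond from C1 to the methine carbon. Neither molecule carries a formal charge, and the product carries none either. The product, `CC[C@H:8]1[C:3](=O)[O:9]/[C:1]1=C/OC`, contains a new four-membered ring of C8, C3, O9 and C1. In this ring C8 is a stereocentre bearing the ethyl group and a hydrogen, C3 is the carbonyl carbon of the lactone, and C1 bears the exocyclic double bond to the methine carbon with its methoxy group. The geometries come from B3LYP-D3(BJ)/def2-SVP; the barriers, electronic energies in the gas phase, count from the separated molecules. The barrier of this step: 12.9 kcal/mol at M06-2X/def2-TZVP; 12.6 kcal/mol at ωB97M-V/def2-TZVP; the move, -0.3 kcal/mol. Over 266 steps of the class, computed alike, that change has a median of -0.9 kcal/mol; its middle eight tenths run from -1.8 kcal/mol to -0.3 kcal/mol: this step lies at the upper edge of that span. In eight of ten or more of these steps the class's median, added to the barrier at M06-2X/def2-TZVP, gave the barrier at ωB97M-V/def2-TZVP to within 0.9 kcal/mol: on a next step of the class computed alike allow for that much. Tried on this step: 12.0 kcal/mol expected, 12.6 kcal/mol found at ωB97M-V/def2-TZVP: off by 0.6 kcal/mol, inside the allowance.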